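Question: for the ring opening of `[H]/N=C(\N)[C:4]1=[C:9](N)[NH:3][CH2:5]1` to `[H]/N=C(\N)C(=C)/C(N)=N/[H]`, describe the step from its structures and state how the barrier moves when the level of theory is changed on fixed geometries.

Answer. Only one bond has to be given up outright: C5-N3 breaks, and nothing new is joined. The labelled equation is `[H]/N=C(\N)[C:4]1=[C:9](N)[NH:3][CH2:5]1>>[H]/N=C(\N)[C:4](/[C:9](N)=[N:3]/[H])=[CH2:5]`. In the reactant, N3, C9, C4 and C5 make up a four-membered ring. N3 carries a hydrogen, C9 carries an amino group, C4 carries the amidine group, and C5 is a methylene carbon. Once the ring is open, the remaining three bonds of the old ring are redrawn. C4-C5 rises to a double bond, so C5 ends as a terminal methylene group. C9-C4 drops to a single bond. C9-N3 rises to a double bond, which turns N3 into an imine nitrogen that keeps its hydrogen. The amidine group on C4 is drawn the same on both sides of the equation. At the saddle point the reacting atoms form a ring of four atoms, the same four that carry the labels.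

The saddle point and the minima on both sides of it were optimised at B3LYP-D3(BJ)/def2-SVP in the gas phase; every other level is a single point on those structures. Two things are open. How high is the climb to the saddle point at each level? How much energy does the opening set free at each level?

A convention comes ahead of the energies: unless something else is named, an energy here is an electronic energy at B3LYP-D3(BJ)/def2-SVP in the gas phase, and a barrier is counted from the minimum at the reactant end of the path.

For the level of the optimisation, the calculation gives a barrier in electronic energy above the minimum at the reactant end of the path at B3LYP-D3(BJ)/def2-SVP in the gas phase that comes to 25.9 kcal/mol. The opening itself has a reaction energy in electronic energy between the minima at the two ends of the path at B3LYP-D3(BJ)/def2-SVP in the gas phase that comes to -16.9 kcal/mol.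

What does the dispersion term contribute? The calculation gives a barrier in electronic energy above the minimum at the reactant end of the path at B3LYP/def2-SVP//B3LYP-D3(BJ)/def2-SVP in the gas phase that comes to 26.5 kcal/mol, and at B3LYP-D3(BJ)/def2-SVP, in electronic energy, the D3(BJ) dispersion term moves the barrier, counted from the minimum at the reactant end of the path, by 0.7 kcal/mol, which counts as about the same. For the two ends of the path the calculation gives a reaction energy in electronic energy between the minima at the two ends of the path at B3LYP/def2-SVP//B3LYP-D3(BJ)/def2-SVP in the gas phase that comes to -15.7 kcal/mol.

Next come the two levels with the other basis set. One of them gives a barrier in electronic energy above the minimum at the reactant end of the path at M06-2X/def2-TZVP//B3LYP-D3(BJ)/def2-SVP in the gas phase that comes to 30.1 kcal/mol. As the calculation has it, set against B3LYP-D3(BJ)/def2-SVP, M06-2X/def2-TZVP//B3LYP-D3(BJ)/def2-SVP raises the barrier, counted from the minimum at the reactant end of the path, by 4.2 kcal/mol, both in electronic energy in the gas phase. The calculation also gives a reaction energy in electronic energy between the minima at the two ends of the path at M06-2X/def2-TZVP//B3LYP-D3(BJ)/def2-SVP in the gas phase that comes to -14.7 kcal/mol.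

The remaining level gives a barrier in electronic energy above the minimum at the reactant end of the path at ωB97M-V/def2-TZVP//B3LYP-D3(BJ)/def2-SVP in the gas phase that comes to 28.7 kcal/mol. With it comes a reaction energy in electronic energy between the minima at the two ends of the path at ωB97M-V/def2-TZVP//B3LYP-D3(BJ)/def2-SVP in the gas phase that comes to -14.8 kcal/mol. As for the shift, set against B3LYP-D3(BJ)/def2-SVP, ωB97M-V/def2-TZVP//B3LYP-D3(BJ)/def2-SVP raises the barrier, counted from the minimum at the reactant end of the path, by 2.9 kcal/mol, both in electronic energy in the gas phase.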